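Look at the reaction as drawn, `C=[C:9]=[C:5](C)/[N:3]=[CH:8]\C>>C=[C:9]1[C:5](C)=[N:3][CH:8]1C`, and read off what sits at the reacting atoms: you have a methyl group on C5, a methyl group and a hydrogen on C8, and a terminal methylene on C9, while N3 is bonded to C5 and C8 alone. This step is classed by the bonds that change in it: a carbon-carbon bond forms, a carbon-nitrogen single bond becomes a double bond, a carbon-carbon double bond becomes a single bond and a carbon-nitrogen double bond becomes a single bond; the other members are steps that start from one molecule, taken from a public data set and computed anew, that share this pattern. Of a structure only the changing bonds, and which of them have an atom in common, decide on membership; 10 non-hydrogen atoms is the largest member's size.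

What is the starting molecule? It is one open chain. C9 stands between two double bonds, one to its methylene carbon and one to C5, so you are looking at an allene. C5 is joined by a single bond to N3, and N3 carries a double bond to C8, so the chain also contains an imine. Which two atoms of this chain join? C8 and C9: C8-C9 forms. What answers to that new bond? C5-C9 drops to a single bond, C5-N3 rises to a double bond, and C8-N3 drops to a single bond. Does any bond break outright? None does. What you get is a four-membered ring of C5, N3, C8 and C9. In it C8 bears its methyl group, its hydrogen, and single bonds to N3 and C9; C5 bears its methyl group and the double bond to N3; and C9 carries a methylene group outside the ring.

In this class one molecule passes through the saddle point; its barriers here are measured from the minimum at the reactant end of the path, at B3LYP-D3(BJ)/def2-SVP, gas phase, on that level's own geometries and harmonic frequencies. The energy that vibrations keep at absolute zero, the zero-point energy, differs between starting point and saddle point: that difference is added to the electronic barrier. This step's barrier is 35.0 kcal/mol in electronic energy and 34.4 kcal/mol with zero-point energy: a correction of -0.6 kcal/mol. 190 steps counted for the class: a median correction of -0.9 kcal/mol, four in five between -1.7 kcal/mol and -0.4 kcal/mol; this step's correction lies inside that range. To estimate a further step of this class, take 0.9 kcal/mol off its electronic barrier and expect to be within 0.8 kcal/mol, as for at least four in five counted steps. Applied here the rule yields 34.1 kcal/mol, the calculation 34.4 kcal/mol; that leaves 0.3 kcal/mol, which is inside the margin.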